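`Fc1ccc([SiH2:2][CH2:8][C:1]#[N:9])cc1`

Let us start with what is drawn on the board. The silicon atom Si2 carries two hydrogens and a para-fluorophenyl ring, and its fourth bond goes to the methylene carbon C8. C8 is joined to C1, the carbon of the cyano group, and N9 stands at the end of that group with nothing else attached. The step as drawn is `Fc1ccc([SiH2:2][CH2:8][C:1]#[N:9])cc1>>Fc1ccc([SiH2:2][N:9]=[C:1]=[CH2:8])cc1`.

As drawn, from left to right, this step is a 1,3 shift of silicon from carbon to nitrogen in alpha-silyl nitriles.

Reading the two sides, the Si2-C8 bond breaks and the Si2-N9 bond forms, so silicon passes from one end of the chain C8, C1, N9 to the other. The left side has C8-C1 drawn single and C1-N9 drawn triple; the right side has both drawn double.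

The saddle point and the minima on both sides are optimised at B3LYP-D3(BJ)/def2-SVP, and every other level on our board is a single point on those geometries. So we have three questions to put. How high is the barrier at each level? What is the reaction energy at each level? And which way, and by how much, does each level shift the barrier from the value on the geometry's own level?

We need an energy scale now: what follows is electronic energy at B3LYP-D3(BJ)/def2-SVP in the gas phase wherever nothing else is named, with each barrier counted from the reactant at its lowest located minimum. The climb to the saddle point, on those structures, comes out as a barrier in electronic energy above the reactant at its lowest located minimum at B3LYP-D3(BJ)/def2-SVP in the gas phase that comes to 54.5 kcal/mol. We turn to a second name on the board and write down a barrier in electronic energy above the reactant at its lowest located minimum at PBE0-D3(BJ)/def2-SVP//B3LYP-D3(BJ)/def2-SVP in the gas phase that comes to 52.9 kcal/mol. Beside it goes a barrier in electronic energy above the reactant at its lowest located minimum at PBE0-D3(BJ)/def2-TZVP//B3LYP-D3(BJ)/def2-SVP in the gas phase that comes to 49.5 kcal/mol, which keeps that name and changes the basis set. Then we add a barrier in electronic energy above the reactant at its lowest located minimum at M06-2X/6-311+G(d,p)//B3LYP-D3(BJ)/def2-SVP in the gas phase that comes to 52.9 kcal/mol. The next entry is a barrier in electronic energy above the reactant at its lowest located minimum at ωB97X-D/def2-SVP//B3LYP-D3(BJ)/def2-SVP in the gas phase that comes to 56.6 kcal/mol. Its neighbour on the board is a barrier in electronic energy above the reactant at its lowest located minimum at ωB97M-V/def2-TZVP//B3LYP-D3(BJ)/def2-SVP in the gas phase that comes to 51.3 kcal/mol.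

Now the other end of the path, the right side of the drawing set against the left. We begin this column with a reaction energy of 8.8 kcal/mol in electronic energy between the separate, relaxed molecules of the two sides at B3LYP-D3(BJ)/def2-SVP in the gas phase. Under it we write a reaction energy of 9.7 kcal/mol in electronic energy between the separate, relaxed molecules of the two sides at PBE0-D3(BJ)/def2-SVP//B3LYP-D3(BJ)/def2-SVP in the gas phase. The changed basis set brings a reaction energy of 8.4 kcal/mol in electronic energy between the separate, relaxed molecules of the two sides at PBE0-D3(BJ)/def2-TZVP//B3LYP-D3(BJ)/def2-SVP in the gas phase. Then comes a reaction energy of 11.6 kcal/mol in electronic energy between the separate, relaxed molecules of the two sides at M06-2X/6-311+G(d,p)//B3LYP-D3(BJ)/def2-SVP in the gas phase. The column goes on with a reaction energy of 11.5 kcal/mol in electronic energy between the separate, relaxed molecules of the two sides at ωB97X-D/def2-SVP//B3LYP-D3(BJ)/def2-SVP in the gas phase. It closes with a reaction energy of 10.3 kcal/mol in electronic energy between the separate, relaxed molecules of the two sides at ωB97M-V/def2-TZVP//B3LYP-D3(BJ)/def2-SVP in the gas phase.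

Back to the barrier, now row by row against the geometry's own level. In the opening row, set against B3LYP-D3(BJ)/def2-SVP, PBE0-D3(BJ)/def2-SVP//B3LYP-D3(BJ)/def2-SVP lowers the barrier, counted from the reactant at its lowest located minimum, by 1.6 kcal/mol, both in electronic energy in the gas phase. With the basis set changed, set against B3LYP-D3(BJ)/def2-SVP, PBE0-D3(BJ)/def2-TZVP//B3LYP-D3(BJ)/def2-SVP lowers the barrier, counted from the reactant at its lowest located minimum, by 5.0 kcal/mol, both in electronic energy in the gas phase. In the row beneath, set against B3LYP-D3(BJ)/def2-SVP, M06-2X/6-311+G(d,p)//B3LYP-D3(BJ)/def2-SVP lowers the barrier, counted from the reactant at its lowest located minimum, by 1.6 kcal/mol, both in electronic energy in the gas phase. One row down, set against B3LYP-D3(BJ)/def2-SVP, ωB97X-D/def2-SVP//B3LYP-D3(BJ)/def2-SVP raises the barrier, counted from the reactant at its lowest located minimum, by 2.1 kcal/mol, both in electronic energy in the gas phase. And in the closing row, set against B3LYP-D3(BJ)/def2-SVP, ωB97M-V/def2-TZVP//B3LYP-D3(BJ)/def2-SVP lowers the barrier, counted from the reactant at its lowest located minimum, by 3.2 kcal/mol, both in electronic energy in the gas phase.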